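On `C[c:3]1[n:11][n:6][cH:4][n:2][n:9]1` the ring carbon C3 carries a methyl group and the ring carbon C4 carries a hydrogen. On `[CH:5]#[C:7]c1cccs1` the alkyne carbon C7 carries the thienyl ring, and the alkyne carbon C5, at the end of the chain, carries a hydrogen. The ring of `C[c:3]1[n:11][n:6][cH:4][n:2][n:9]1` has six atoms, four of them nitrogen. C3 and C4 stand opposite each other, with N11 and N9 on either side of C3 and N6 and N2 on either side of C4. With the labels in place, the step reads `C[c:3]1[n:11][n:6][cH:4][n:2][n:9]1.c1csc([C:7]#[CH:5])c1>>C[C@:3]12[N:11]=[N:6][C@H:4]([N:2]=[N:9]1)[CH:5]=[C:7]2c1cccs1`.

The step drawn here, read from left to right, is a Diels-Alder reaction of an azine with an alkyne.

C3-C7 and C4-C5 are the two new bonds. In the drawn product N9-N2, N11-N6 and C7-C5 are double bonds.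

The forecaster reasoned that the ring would take up the alkyne in a single event, with one transition state and no intermediate. The forecaster argued that the ring would be the electron-poor partner and that the alkyne would be the electron-rich one. It expected the thienyl ring to place the greater nucleophilic weight on the terminal carbon C5. It reasoned that the hydrogen-bearing C4 should be the more electrophilic ring carbon. So C4-C5 was expected to change before C3-C7. The forecaster thought that the alkyne would be a feasible but slow partner and that the methyl group would add slightly to the barrier. The forecaster reasoned that a strongly exothermic step should not have a late transition state, and it concluded that the transition state would be central.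

Unless something else is named, barriers are counted from the complex of the two partners and given in electronic energy, in the gas phase, at B3LYP-D3(BJ)/def2-SVP. By bond order is meant the Wiberg bond order in the IAO basis.

Take C3-C7 and C4-C5 on the way up. 2% of the way along the stretch of the path in which the bonds change, the electronic energy at B3LYP-D3(BJ)/def2-SVP in the gas phase lies 10.8 kcal/mol above the complex of the two partners; C3-C7 measures 2.83 Å (bond order 0.04), C4-C5 measures 2.45 Å (0.08).

Where does the transition state lie? 33% of the stretch of the path in which the bonds change lies before the transition state. Now its position. The blind forecast that the transition state would be central does not hold: early or late is judged here by the bond orders: on average the two forming bonds have come 29% of their way at the transition state (early under 40%, late over 60%), which makes it early; the place on the way, in per cent of the stretch, is a second measure.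

Next comes the height of the climb. The calculation finds a 24.8 kcal/mol barrier in electronic energy above the complex of the two partners at ωB97M-V/def2-TZVP//B3LYP-D3(BJ)/def2-SVP in the gas phase. The path itself has a 20.2 kcal/mol barrier in electronic energy above the complex of the two partners at B3LYP-D3(BJ)/def2-SVP in the gas phase. The blind forecast of 19.0 kcal/mol for the barrier in electronic energy above the complex of the two partners at B3LYP-D3(BJ)/def2-SVP in the gas phase was 1.2 kcal/mol too low, which counts as a hit.

How do C3-C7 and C4-C5 divide their change along the path? The blind forecast that C4-C5 would change before C3-C7 along the path holds: along the path C4-C5 changes before C3-C7. C4-C5 has made half of its change by 37% of the stretch of the path in which the bonds change, and C3-C7 has made half of its change by 67% of that stretch. As for the profile as a whole, the blind forecast that the path would run in one stage holds: the path has a single stage.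

The bonds to look at here are C3-C7 and C4-C5. 48% of the way along the stretch of the path in which the bonds change, the electronic energy at B3LYP-D3(BJ)/def2-SVP in the gas phase lies 16.4 kcal/mol above the complex of the two partners; C3-C7 measures 2.44 Å (bond order 0.28), C4-C5 measures 1.72 Å (0.73). At 48% of that stretch the path is not yet at its end: the energy there lies 46.4 kcal/mol above the minimum at the product end of the path. The calculation gives a -30.0 kcal/mol reaction energy in electronic energy between the minima at the two ends of the path at B3LYP-D3(BJ)/def2-SVP in the gas phase.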